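A: Look at what surrounds the reacting atoms in `C/[N:5]=[C:3](C)/[CH:4]=[C:1](/c1ccc(F)cc1)[CH3:9]>>C[NH:5]/[C:3](C)=[CH:4]\[C:1](c1ccc(F)cc1)=[CH2:9]`. C1 carries the fluorophenyl ring and the methyl carbon C9. C3 carries a methyl group and is double-bonded to N5, which bears a methyl group as well. C4 holds one hydrogen and links C3 to C1.

B: Which bonds must change?

A: H9-C9 breaks and H9-N5 forms in the same step. C9-C1 rises to a double bond, C4-C3 rises to a double bond, C1-C4 drops to a single bond and C3-N5 drops to a single bond.

A: The step drawn here, read from left to right, is a [1,5] sigmatropic shift of hydrogen from a methyl group, cis to the imine carbon and facing the lone pair of nitrogen, to the nitrogen of a 1-azadiene, giving a dienamine.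

B: What would one expect from these structures alone?

A: The forecaster reasoned that this shift would be costly, with the hydrogen shared between two distant atoms. It thought the lowest reactant minimum would be the extended form about C4-C3. It expected part of the barrier to go into twisting toward the compact reactive shape. It expected nitrogen as the acceptor to trim the barrier a little.

B: And the product?

A: The forecaster judged that trading the carbon-nitrogen double bond and a carbon-hydrogen bond for a carbon-carbon double bond and a nitrogen-hydrogen bond would be somewhat uphill. It expected the terminal methylene to add to that cost, and it expected the amine lone pair to pay some back. It concluded that the product would lie somewhat above the reactant.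

B: Now the calculation. How high is the climb?

A: For what comes next, energies are given in electronic energy at ωB97M-V/def2-TZVP//B3LYP-D3(BJ)/def2-SVP in the gas phase and a barrier is counted from the reactant at its lowest located minimum, unless something else is named. The calculation finds a barrier that comes to 27.4 kcal/mol in electronic energy above the reactant at its lowest located minimum at ωB97M-V/def2-TZVP//B3LYP-D3(BJ)/def2-SVP in the gas phase. On the height of the climb, the blind forecast of 35.0 kcal/mol for the barrier in electronic energy above the reactant at its lowest located minimum at ωB97M-V/def2-TZVP//B3LYP-D3(BJ)/def2-SVP in the gas phase came out 7.6 kcal/mol too high.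

B: That is the bare electronic energy. What comes first on top of it?

A: Zero-point energy is the vibrational energy that a molecule keeps even at absolute zero. With it the step shows a barrier that comes to 25.0 kcal/mol in electronic energy with zero-point energy above the reactant at its lowest located minimum at ωB97M-V/def2-TZVP//B3LYP-D3(BJ)/def2-SVP in the gas phase.

B: Enthalpy?

A: There the step has a barrier that comes to 24.2 kcal/mol in enthalpy above the reactant at its lowest located minimum at ωB97M-V/def2-TZVP//B3LYP-D3(BJ)/def2-SVP in the gas phase.

B: And free energy?

A: The step then shows a barrier that comes to 26.6 kcal/mol in free energy (harmonic, 1 atm) above the reactant at its lowest located minimum at ωB97M-V/def2-TZVP//B3LYP-D3(BJ)/def2-SVP in the gas phase.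

B: With the low modes treated apart?

A: That treatment leaves a barrier that comes to 26.0 kcal/mol in free energy (low modes after Grimme, 1 atm) above the reactant at its lowest located minimum at ωB97M-V/def2-TZVP//B3LYP-D3(BJ)/def2-SVP in the gas phase.

B: And the standard state?

A: With that changed, the pair is a barrier that comes to 26.6 kcal/mol in free energy (harmonic, 1 M) above the reactant at its lowest located minimum at ωB97M-V/def2-TZVP//B3LYP-D3(BJ)/def2-SVP in the gas phase and a barrier that comes to 26.0 kcal/mol in free energy (low modes after Grimme, 1 M) above the reactant at its lowest located minimum at ωB97M-V/def2-TZVP//B3LYP-D3(BJ)/def2-SVP in the gas phase.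

B: What about other functionals on these geometries?

A: Level after level on the same structures (the saddle point and the minima on both sides, from B3LYP-D3(BJ)/def2-SVP), the barrier in electronic energy above the reactant at its lowest located minimum in the gas phase reads 23.4 kcal/mol at B3LYP-D3(BJ)/def2-SVP, 26.9 kcal/mol at M06-2X/def2-TZVP, 26.6 kcal/mol at ωB97X-D/6-311+G(d,p), 26.8 kcal/mol at ωB97X-D/def2-TZVP and 27.4 kcal/mol at ωB97M-V/def2-TZVP.

B: And each one beside the level of the geometry?

A: Set against B3LYP-D3(BJ)/def2-SVP, M06-2X/def2-TZVP//B3LYP-D3(BJ)/def2-SVP raises the barrier, counted from the reactant at its lowest located minimum, by 3.5 kcal/mol; both barriers are in electronic energy in the gas phase. In the same comparison, set against B3LYP-D3(BJ)/def2-SVP, ωB97X-D/6-311+G(d,p)//B3LYP-D3(BJ)/def2-SVP raises the barrier, counted from the reactant at its lowest located minimum, by 3.2 kcal/mol; both barriers are in electronic energy in the gas phase. Third of the three, set against B3LYP-D3(BJ)/def2-SVP, ωB97X-D/def2-TZVP//B3LYP-D3(BJ)/def2-SVP raises the barrier, counted from the reactant at its lowest located minimum, by 3.4 kcal/mol; both barriers are in electronic energy in the gas phase.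

B: Does a continuum around the molecule matter?

A: At B3LYP-D3(BJ)/def2-SVP, in electronic energy, a conductor-like polarizable continuum model of acetonitrile in place of the gas phase moves the barrier, counted from the reactant at its lowest located minimum, by 0.3 kcal/mol: the two values count as about the same. Beside it, at B3LYP-D3(BJ)/def2-SVP, in electronic energy, the SMD (solvation model based on density) continuum model of acetonitrile in place of the gas phase moves the barrier, counted from the reactant at its lowest located minimum, by 0.3 kcal/mol: the two values count as about the same. Then at B3LYP-D3(BJ)/def2-SVP, in electronic energy, a conductor-like polarizable continuum model of toluene in place of the gas phase moves the barrier, counted from the reactant at its lowest located minimum, by 0.2 kcal/mol: the two values count as about the same. Finally, at B3LYP-D3(BJ)/def2-SVP, in electronic energy, the SMD (solvation model based on density) continuum model of toluene in place of the gas phase moves the barrier, counted from the reactant at its lowest located minimum, by 0.1 kcal/mol: the two values count as about the same.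

B: Where does the step lead?

A: The step ends with a reaction energy of 2.7 kcal/mol in electronic energy between the minima at the two ends of the path at ωB97M-V/def2-TZVP//B3LYP-D3(BJ)/def2-SVP in the gas phase. It also carries a reaction energy of 2.2 kcal/mol in electronic energy between the minima at the two ends of the path at B3LYP-D3(BJ)/def2-SVP in the gas phase. It further carries a reaction energy of 1.6 kcal/mol in electronic energy between the reactant and the product, each at its lowest located minimum at ωB97M-V/def2-TZVP//B3LYP-D3(BJ)/def2-SVP in the gas phase. The blind forecast of 5.0 kcal/mol for the reaction energy in electronic energy between the reactant and the product, each at its lowest located minimum at ωB97M-V/def2-TZVP//B3LYP-D3(BJ)/def2-SVP in the gas phase came out 3.4 kcal/mol too high.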